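You ask: how can one saddle point have several barriers, and which of those numbers is the barrier?

Take the step as drawn: `C([C@H]1CC[N:9](CC1(C)C)CC=C)Nc1ccnc2c1ccc(Cl)c2.C[CH2:2][Br:3]>>C=CC[N@+:9]1([CH2:2]C)CC[C@H](CNc2ccnc3cc(Cl)ccc23)C(C)(C)C1.[Br-:3]`. The substrate holds a six-membered ring with one nitrogen in it. That nitrogen is N9, and it bears three carbons: two ring carbons and a three-carbon chain ending in a carbon-carbon double bond. One ring neighbour of N9 is a methylene joined to a carbon with two methyl groups. In the bromoethane, C2 carries a methyl group and Br3. Between the two sides, N9-C2 forms and C2-Br3 breaks. In the product N9 bears a positive formal charge, and Br3 stands as bromide.

What happens here is an SN2 attack on an alkyl halide by a tertiary amine.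

Now the open questions. How high is this saddle point? Which kind of energy is being quoted, and from what is the count made?

To fix our terms, values are gas-phase electronic energy, measured from the isolated molecules, save where noted. A neural network potential named OrbMol v2 provided coordinates and energies. On those terms this step has a barrier of 27.4 kcal/mol above the separated molecules, in electronic energy. The barrier rests on one starting conformer.

Let us turn to the kind of energy. The barrier measured from the separate molecules climbs by 14.9 kcal/mol as free energy (298 K, 1 atm, low modes treated after Grimme) takes the place of electronic energy. The step then has a barrier of 42.3 kcal/mol above the separated molecules, in free energy. The treatment of low modes after Grimme places each vibration's entropy between that of a harmonic oscillator and that of a free rotor, closer to the rotor the softer the vibration, and it keeps zero-point energy and enthalpy harmonic.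

The other question concerns the zero. The substrate and the bromoethane can stand apart, or they can lie together as a bound pair with a minimum of its own. From the partners' complex the electronic barrier is 4.9 kcal/mol higher than from the isolated molecules. For the electronic energy, the saddle point has a barrier of 32.3 kcal/mol above the complex of the two partners, in electronic energy. For the free energy, the same saddle point has a barrier of 34.7 kcal/mol above the complex of the two partners, in free energy. The potential mimics ωB97M-V with def2-TZVPD.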